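`[RhH2+:7]<-1<-2(<-[CH:1](Cn3nc([C@@H]4CNCCC4)c[n:4]3)=[CH2:5]1)(<-[P:6](C)(CC[P:8]2(C)C)C)<-[OH:2]C>>[RhH+:7]<-1([C@@H:1](Cn2nc(c[n:4]2)[C@@H]2CNCCC2)[CH3:5])(<-[OH:2]C)<-[P:8](C)(C)CC[P:6]1(C)C` You asked what this step does to the alkene, and the answer comes from walking along the drawing. Both energies and geometries come from the neural network potential OrbMol v2. Start at the far end, at the saturated six-membered ring with one nitrogen. One carbon of that ring, a stereocentre, carries a five-membered aromatic ring with three nitrogens in a row, N4 at one end of the row. The middle nitrogen holds a methylene group, and that methylene leads to C1, which is doubly bonded to the terminal C5. That pair faces Rh7. Arrows mark atoms through which ligands lend electrons to the metal, and arrows from neighbouring carbons stand for one side-on hold. At the start Rh7 carries bis(dimethylphosphino)ethane and methanol. H7 sits on Rh7 beside a second hydrogen that carries no label, and H2 belongs to the hydroxyl group. The drawing shows an insertion of an alkene into one rhodium-hydrogen bond of a cationic dihydride. C5-H7 forms while Rh7-H7 and Rh7-C5 turn into an agostic contact. The drawing leaves it out, but at the end H7 and C5 are still held by Rh7, an agostic contact.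

Now the open questions. Does the alkene have to turn before H7 can reach C5? The alkene starts lined up with the bond from Rh7 to H7, so no turn is in the barrier. Could the ligands sit some other way around Rh7? Forms with the ligands rearranged were not computed. And does H2 stay with N4 while all this goes on? In the starting form the distance H2···N4 is 1.8 Å, at the top of the barrier 1.9 Å, in the final form 1.8 Å.

Follow the moving hydrogen first. Rh7-H7 moves from 1.58 Å in the starting form to 1.63 Å at the top of the barrier and to 1.88 Å in the final form, and in the starting form Rh7-C5 is 2.25 Å, at the top of the barrier 2.24 Å, in the final form 2.35 Å. Where does the new bond end up? In the final form C5-H7 measures 1.18 Å, and the saddle-point length of C5-H7 is left out, as the method fixes it less well. Turn next to the carbons of the former alkene. C1-C5 is 1.37 Å in the starting form, 1.42 Å at the top of the barrier and 1.50 Å in the final form. At the top of the barrier Rh7-C1 is 2.15 Å, in the final form 2.07 Å. The two phosphorus atoms take part as well. Rh7-P6 is 2.30 Å at the top of the barrier, against 2.35 Å in the starting form and 2.21 Å in the final form, and in the starting form Rh7-P8 is 2.26 Å, at the top of the barrier 2.31 Å, in the final form 2.36 Å.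

That leaves the energies. OrbMol v2 imitates ωB97M-V/def2-TZVPD, and a small network taught at that level on like steps corrected its electronic energies. The system is a cation with one charge, taken without a counterion. Gas-phase electronic energy is meant, counted from the starting minimum. The insertion passes over a barrier that comes to 5.9 kcal/mol. One starting conformer stands behind the barrier. The end lies at -0.2 kcal/mol against the start, which counts as level. Keep one last point in view: electronic energies hold no zero-point energy, while a hydrogen moves in this step.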